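Exam question: trace the step below along its path from the reactant end to the product end, and state how high its barrier stands and where its transition state lies.

The bonds that have to be made and broken stand in the reaction as drawn, `C/[CH:8]=[CH:2]/[CH2:4][SiH2:6]c1cc(F)cc(F)c1>>C[C@H:8]([CH:2]=[CH2:4])[SiH2:6]c1cc(F)cc(F)c1`: Si6-C8 forms and Si6-C4 breaks. As drawn, from left to right, this step is a 1,3-silyl shift of an allylsilane.

In the reactant, Si6 carries two hydrogens and a phenyl ring with two fluorine atoms, and its fourth bond goes to the methylene carbon C4. C4 is bonded to C2, C2 is doubly bonded to C8, and C8 bears a methyl group. In the product, Si6 keeps its hydrogens and its ring, and its fourth bond goes to C8. C8 now bears Si6, the methyl group, a hydrogen and C2, and the drawing gives it a defined configuration. C4 has become a terminal methylene group, and C2 carries one hydrogen on both sides. In the drawn structures, C4-C2 rises to a double bond and C2-C8 drops to a single bond. The three carbons C4, C2 and C8 thus form the chain along which Si6 changes its partner: Si6 leaves one end of that chain and arrives at the other. The structures leave open the height of the barrier and the place of the transition state.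

To put energies on this step, two conventions are needed. What follows is electronic energy at B3LYP-D3(BJ)/def2-SVP in the gas phase wherever nothing else is named, with each barrier counted from the minimum at the reactant end of the path. For the bonds, charges are IAO charges and bond orders are Wiberg bond orders in the IAO basis.

Si6 is the atom to watch, with its distances to C8 and C4: at 26% of the stretch of the path in which the bonds change the electronic energy at B3LYP-D3(BJ)/def2-SVP in the gas phase is 38.1 kcal/mol above the minimum at the reactant end of the path, with Si6-C8 at 2.54 Å (bond order 0.09), Si6-C4 at 2.03 Å (0.63). Where does the transition state lie? The transition state lies at 52% of the stretch of the path in which the bonds change. How high is it? The calculation puts the climb at a barrier of 48.0 kcal/mol in electronic energy above the minimum at the reactant end of the path at B3LYP-D3(BJ)/def2-SVP in the gas phase. Beside that barrier stands a barrier of 45.4 kcal/mol in electronic energy above the minimum at the reactant end of the path at ωB97M-V/def2-TZVP//B3LYP-D3(BJ)/def2-SVP in the gas phase. How far have the bonds at Si6 changed there, measured by bond order? The two forming and breaking bonds have made 52% of their change in bond order at the transition state, on average: by that measure (under 40% early, over 60% late) it is central; where it lies on the way, in per cent of the stretch, is another measure. Along the path the bonds change in one stage.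

Beyond the transition state, the atoms to watch are again Si6, C8 and C4: at 99% of the stretch of the path in which the bonds change the electronic energy at B3LYP-D3(BJ)/def2-SVP in the gas phase is 25.0 kcal/mol above the minimum at the reactant end of the path, with Si6-C8 at 1.96 Å (bond order 0.79), Si6-C4 at 2.84 Å (0.05). At 99% of that stretch the path is not yet at its end: the energy there lies 21.6 kcal/mol above the minimum at the product end of the path. The calculation gives a reaction energy of 3.4 kcal/mol in electronic energy between the minima at the two ends of the path at B3LYP-D3(BJ)/def2-SVP in the gas phase.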